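Start with what sits at each reacting atom in the drawing: `C/[CH:1]=[C:8](/N)[C:4](=[O:3])[NH:6]C>>C[CH:1]([C:8](N)=[C:4]=[O:3])[NH:6]C`. By its class are meant the steps of two public data sets, computed anew, that share its pattern of bonds formed, broken and changed in order between the same elements. On the left, C1 is an alkene carbon bearing a methyl group and one hydrogen. Its double-bond partner C8 bears a free amino group and is also joined to C4, the carbonyl carbon of a secondary amide. C4 holds O3 as the carbonyl oxygen and N6 as the amide nitrogen, and N6 carries a methyl group and one hydrogen. The amino group and the amide carbonyl therefore share one alkene carbon, C8. As drawn, N6 and C1 are three bonds apart, with C4 and C8 between them. No second molecule takes part, and the product is an isomer of the starting amide. No hydrogen changes its place: N6 and C1 each keep theirs. In this step N6-C1 forms and N6-C4 breaks. C8-C1 drops to a single bond, and C4-C8 rises to a double bond. C4-O3 is drawn as a double bond on both sides. At the saddle point four of the five labelled atoms form a ring, and C4-O3, a bond that changes only in its computed order, lies outside it. The product is a ketene: C4 has two neighbours, C8 and O3, C8 bears the amino group and C1, and C1 is now a saturated carbon bearing the methyl group, its hydrogen and the methylamino group. Gas phase, electronic energies, barriers from the minimum at the reactant end of the path; the geometries come from B3LYP-D3(BJ)/def2-SVP. From M06-2X/def2-TZVP to ωB97M-V/def2-TZVP this step's barrier goes from 68.0 kcal/mol to 66.4 kcal/mol: by -1.6 kcal/mol. Of its class 181 steps are computed alike: for them that move has a median of -1.5 kcal/mol, and eight of ten lie between -2.2 kcal/mol and -0.9 kcal/mol: this step lies inside that span. A next step of this class computed alike: its barrier at M06-2X/def2-TZVP plus the class's median, give or take 0.7 kcal/mol, is what to expect at ωB97M-V/def2-TZVP: it held in eight of ten or more of these steps. On this step itself 68.0 kcal/mol with the median added gives 66.5 kcal/mol, 0.1 kcal/mol from the 66.4 kcal/mol at ωB97M-V/def2-TZVP: within that allowance; with nothing added the two barriers lie 1.6 kcal/mol apart; this step is itself among the 181 steps counted.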